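`c1(-c2[n:6]([CH3:10])[c:2]([n:3]n2)-[c:8]2[c:7](ccc[cH:4]2)[N+:1](=[O:9])[O-])ccc(cc1Cl)Cl`

A benzene ring and a triazole ring are joined by the single bond C2-C8, and a dichlorophenyl ring sits on the far carbon of the triazole, away from that bond. The molecule is `c1(-c2[n:6]([CH3:10])[c:2]([n:3]n2)-[c:8]2[c:7](ccc[cH:4]2)[N+:1](=[O:9])[O-])ccc(cc1Cl)Cl`. Its moving part is the bond C2-C8. What happens here is a turn about the bond that joins two aromatic rings, through the plane. Of the four atoms beside the axis, N6 bears a methyl group, N3 is bare, C7 bears a nitro group and C4 bears a hydrogen. At the saddle point N6 faces C4 and N3 faces C7. A second flat form, N6 beside C7, was left out. The work had two stages, a forecast from the drawing alone and then a calculation. Behind both geometries and energies stands a neural network potential named OrbMol v2.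

The forecaster took the chosen flat form to be the kinder of the pair, with the methyl group passing the little H4 and the bare N3 passing the nitro-bearing carbon. Even so, two penalties were foreseen: the methyl hydrogens, H10 among them, pressing on H4 as in an ortho-methylbiphenyl, though softened by the splay of substituents on the triazole, and a nitro group unable to stay in its ring plane beside N3, where its oxygens would meet the nitrogen lone pair. Turned out of that plane, the nitro group was thought to lose its own conjugation and to leave some electrostatic repulsion between N3 and O9. At the start the forecaster pictured strongly twisted rings, which let the methyl group clear H4 and let the nitro group conjugate in part with its ring, with a weak attraction between O9 and the methyl hydrogens, or with the positive N1 lying over the electron-rich triazole. The nitro bulk was judged to pull the twist a little towards perpendicular, though not all the way. Flattening was thought to regain some conjugation between the rings, repaying only a small part of the strain, and the sum of the two penalties minus this relief gave the forecast barrier.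

The calculation then followed the turn from one minimum across the saddle point to the other. The potential was built to copy ωB97M-V with def2-TZVPD. Its results begin with the energies. Gas-phase electronic energy is meant, measured from the first minimum. The passage costs a 7.9 kcal/mol barrier. The path was traced from one initial conformer. The end lies at 0.4 kcal/mol against the start, which counts as level. The guess for the barrier, 10.0 kcal/mol, ended up 2.1 kcal/mol too high.

The geometry comes next. At the transition state the angle between the two ring planes comes to 4°; it is about 90° at the start and about 80° at the end. The guess for the twist at the start, 62°, lay about 28° too narrow. The dihedral angle N6-C2-C8-C7 measures 176° in the transition structure. Two contacts then mark the crossing, one on each edge of the pair of rings. At the transition state, where N6 meets C4, H10···H4 is down to 2.09 Å. Where N3 passes C7, N3···N1 closes to 2.65 Å at the transition state. The angle C2-C8-C4 goes from 119° through 123° in the transition structure to 118°. C2-C8 stands at 1.47 Å at the saddle, against 1.48 Å at the start and 1.48 Å at the end. The nitro group takes part as well. A turn about C7-N1 comes with the motion.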